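`OC[C@H]1S[C@@H](n2c(c(C(=O)N)nc2)[C:5]#[CH:1])[C@H](O)[C@@H]1O.C1C([N:4]=[N+:9]=[N-:2])CCCC1`

What barrier and what lengths of C1-N4 and C5-N2 at the transition state belong to the step `OC[C@H]1S[C@@H](n2c(c(C(=O)N)nc2)[C:5]#[CH:1])[C@H](O)[C@@H]1O.C1C([N:4]=[N+:9]=[N-:2])CCCC1>>[c:5]1(-c2n(cnc2C(N)=O)[C@@H]2S[C@H](CO)[C@H]([C@H]2O)O)[cH:1][n:4](C2CCCCC2)[n:9][n:2]1`?

The forecaster reasoned that the barrier would come mainly from bending the azide and the alkyne out of linearity before much bonding was repaid. The forecaster was given the drawings, the changing bonds, the method and the questions, but no number. The forecaster judged that the simple alkyl donor cyclohexyl would change the azide little. The forecaster assumed a small cost at N4 because that nitrogen should face the open terminal carbon C1. The imidazole ring with its electron-withdrawing carboxamide group should conjugate with the alkyne and lower the barrier slightly. The thiosugar at the neighbouring ring nitrogen was expected to offset part of that gain near C5. The forecaster assumed as well that dispersion between the cyclohexyl ring and the substrate would lower the apparent barrier a little. For the geometry, the forecaster expected N2 to be the exposed end of the azide with the more advanced bending motion. The forecaster reasoned that this should make C5-N2 the shorter of the two forming bonds. It reasoned that the bond C1-N4 to the substituted nitrogen should be the longer one.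

This is a cycloaddition of an azide to a terminal alkyne that gives the 1,4-triazole. The product holds a five-membered triazole ring. Two bonds form, C1-N4 and C5-N2.

The measure is gas-phase electronic energy, from the isolated molecules. The origin of energies and coordinates is the neural network potential OrbMol v2. The potential was trained to match ωB97M-V with def2-TZVPD. Energies and geometries both carry a correction from a small network trained on related steps at the potential's target DFT level. The whole step comes with an energy change of -85.2 kcal/mol between the isolated, relaxed molecules of the two sides. For the climb to the transition state, the computation finds a barrier that comes to 13.7 kcal/mol. The blind forecast of 20.0 kcal/mol for the barrier lies 6.3 kcal/mol over the calculated value. The barrier belongs to a single initial conformer.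

Now the bonds. GFN2-xTB supplied both the charges and the Wiberg bond orders. Of the bonds present in the reactants, the saddle point shows a C1-C5 bond order of 2.52 at the saddle point, an N4-N9 bond order of 1.50 and an N9-N2 bond order of 2.08. The two new bonds carry a C1-N4 bond order of 0.28 and a C5-N2 bond order of 0.21. In the product the same two bonds have C1-N4 at 1.34 Å at the end of the path and a C5-N2 distance of 1.37 Å in the path's last minimum.

The optimised transition state has C1-N4 measuring 2.08 Å at the transition state. The guess of 2.20 Å for C1-N4 is 0.12 Å longer than the calculated value. The other new bond stands at a C5-N2 distance of 2.26 Å in the transition state. The forecast of 2.08 Å for C5-N2 is 0.18 Å shorter than the calculated value. The drawing leaves out a hydrogen bond from a hydroxyl hydrogen to N2, present at the start and at the end.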